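The forecaster could see the two drawn structures, the list of bonds that change, and the kind of quantity that was asked for. It could see no energy, no length and no bond order of the calculation. The reactant is `[H]/N=C(/O)C(=C)/C(O)=N/C` and the product is `[H]/N=C(/O)N(C)C(O)=C=C`; with labels on the reacting atoms the step reads `[H]/N=[C:6](/O)[C:3](=C)/[C:7](O)=[N:5]/C>>[H]/N=[C:6](/O)[N:5](C)[C:7](O)=[C:3]=C`.

What do the structures alone say? C6 is the carbon that bears a hydroxyl group and an imine nitrogen. In the reactant it is bonded to C3, which also carries a terminal methylene group and C7. C7 bears a hydroxyl group and is doubly bonded to N5, the nitrogen with the methyl group. In the product C6 sits on N5. The bond C6-N5 forms and the bond C6-C3 breaks. The atoms C6, C3, C7 and N5 make up a ring of four atoms at the transition state.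

How high did the forecaster place the barrier? The forecaster pictured the step as an acyl-type transfer within one molecule, in which the lone pair of the nitrogen would add to the migrating carbon while the old carbon-carbon bond would be released. The forecaster reasoned that the ring of four atoms would give poor overlap between that lone pair and the migrating carbon, so the barrier should lie above that of transfers through wider rings. The forecaster thought that the hydroxyl and imine groups on the migrating carbon would steady its partly tetrahedral character. It reasoned that the methylated nitrogen would still be a fair nucleophile, which should keep the barrier below that of a plain alkyl shift.

What did the forecaster say of the geometry? The forecaster argued that the small ring would force the two changing bonds to comparable lengths, and it expected both to be stretched, with the forming bond the shorter of the two. The forecaster concluded that the transition state would be central.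

Where does the saddle point of the calculation stand? It has a single imaginary frequency of 392i cm-1, and the path has a single stage. The geometry there shows C6-N5 at 1.54 Å and C6-C3 at 1.97 Å at the transition state. For reference, the calculation gives C6-C3 measuring 1.50 Å at the reactant end of the path and C6-N5 measuring 1.39 Å at the product end of the path.

How far have the two bonds changed? A convention is needed here: by bond order is meant the Wiberg bond order in the IAO basis, by charge the IAO charge, at B3LYP-D3(BJ)/def2-SVP. The calculation gives C6-N5 with a bond order of 0.76 at the transition state and C6-C3 with a bond order of 0.47. In terms of progress, C6-N5 has covered 70% of the way to its product bond order, and C6-C3 has covered 52% of the way to its product bond order. The motion along the imaginary mode is shared out in its own way: C6-C3 makes up 87% of the stretching of the two forming and breaking bonds in the imaginary mode.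

What does the climb cost? On the convention of the energies, what follows is electronic energy at ωB97M-V/def2-TZVP on geometries from B3LYP-D3(BJ)/def2-SVP in the gas phase wherever nothing else is named, with each barrier counted from the minimum at the reactant end of the path. The calculation gives a 63.7 kcal/mol barrier in electronic energy above the minimum at the reactant end of the path at ωB97M-V/def2-TZVP//B3LYP-D3(BJ)/def2-SVP in the gas phase. Across the methods, the same saddle point gives a barrier in electronic energy above the minimum at the reactant end of the path in the gas phase of 61.9 kcal/mol at B3LYP-D3(BJ)/def2-SVP, 63.7 kcal/mol at M06-2X/def2-TZVP and 63.7 kcal/mol at ωB97M-V/def2-TZVP. For the whole step it gives a reaction energy of 22.2 kcal/mol in electronic energy between the minima at the two ends of the path at ωB97M-V/def2-TZVP//B3LYP-D3(BJ)/def2-SVP in the gas phase.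

Now the verdicts, item by item. On the barrier: the blind forecast of 42.0 kcal/mol for the barrier in electronic energy above the minimum at the reactant end of the path at ωB97M-V/def2-TZVP//B3LYP-D3(BJ)/def2-SVP in the gas phase came out 21.7 kcal/mol too low. On the forming bond: the blind forecast of 1.90 Å for C6-N5 at the transition state came out 0.36 Å too long. On the breaking bond: the forecast of 2.05 Å for C6-C3 came out 0.08 Å too long, which counts as a hit. On the position of the transition state: the blind forecast that the transition state would be central does not hold: this is a late transition state.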